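Notes for later, on this one step. Start at the reactant end of the path, where no bond has started to change: an open chain of six carbons with a propyl group on it, `C=C/C=C(\C=C)CCC`. With labels on the reacting atoms, the step runs `CCC/[C:9](=[CH:4]/[CH:6]=[CH2:7])[CH:2]=[CH2:5]>>CCC[C:9]1=[CH:2][CH2:5][CH2:7][CH:6]=[CH:4]1`. As drawn, from left to right, this step is a 6 pi electrocyclic ring closure.

Walk along the chain of the reactant: C5, C2, C9, C4, C6, C7. Three double bonds alternate with two single bonds: C2-C5, C4-C9 and C7-C6 are drawn double, C9-C2 and C6-C4 are drawn single. The two ends, C5 and C7, are methylene ends, each carrying two hydrogens and nothing else. C2, C4 and C6 carry one hydrogen each. C9 is the one carbon of the chain with a substituent, the propyl group. The three carbons of that group have no labels, and none of their bonds changes in this step. The drawn stereo across C4-C9 puts the propyl group and C6 on opposite sides, so C2 and C6 are on the same side of that double bond.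

Now the bonds. C7-C5 forms, and it is the one new bond. As drawn, no bond breaks. C6-C4 rises to a double bond. C9-C2 rises to a double bond. C7-C6 drops to a single bond, C4-C9 drops to a single bond, and C2-C5 drops to a single bond. The chain has become a six-membered ring: C5, C2, C9, C4, C6, C7 and back to C5. No hydrogen changes carbon, so C5 and C7 are now neighbouring ring methylene carbons with two hydrogens each.

What sits at the reacting atoms: the two carbons of the new bond bear hydrogens alone. The propyl group stands on C9, which is bonded to C2 and C4. That places it two bonds from C5 and three bonds from C7. In the ring, C9 keeps the propyl group and shares its double bond with C2, while C4 shares its double bond with C6. The far end of the path is the ring diene `CCCC1=CCCC=C1`.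

How far a bond has come means the share that it has made of its change in Wiberg bond order between the path's two ends; energies are electronic, at B3LYP-D3(BJ)/def2-SVP, in the gas phase, counted from the minimum at the reactant end of the path. The step has a barrier of 17.8 kcal/mol and a reaction energy of -27.9 kcal/mol. The saddle point has C7-C5 at 2.27 Å (bond order 0.42). At the saddle point the forming bond has come 40% of its way; its class, 174 steps computed alike, has a median of 40%, with eight of ten from 37% to 41%: this step lies at that median. These steps split at their median reaction energy, -22.7 kcal/mol: the more downhill half has its saddle points at a median of 41%, the other half at 39%: in this class the two halves do not part clearly; this step is of the more downhill half. Three classes computed alike, in the order of their median reaction energies, each with that median and with the median of how far the bonds have come at its saddle points: 145 steps of the kind a 1,3-dipolar cycloaddition of an azide to an alkyne: -66.6 kcal/mol, 22%; this step's own class, 174 steps: -22.7 kcal/mol, 40%; 409 steps of the kind a retro-hetero-Diels-Alder loss of carbon dioxide from a 3,6-dihydro-2-pyranone to a diene: -0.4 kcal/mol, 53%.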